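The forecaster saw two drawn reactants, two drawn products, the list of bonds that change and the question to be answered; it saw no geometry of the saddle point and no energy. The reactants are `N[C:3](N)=[CH2:1]` and `C[CH:8](C)[CH2:4]N`. In the alkene, C3 carries two amino groups and is doubly bonded to the methylene carbon C1. In the amine, C8 bears two methyl groups and H8, and its neighbour C4 bears an amino group and H4. The products are `C[C:8](C)=[CH:4]N` and `N[CH:3](N)[CH3:1]`. Comparing the two sides shows what must change. C3-H4 forms and C1-H8 forms, while H4-C4 breaks and H8-C8 breaks. C8-C4 rises to a double bond, and C3-C1 drops to a single bond. The reacting atoms C1, C3, H4, C4, C8 and H8 make up a ring of six atoms at the transition state.

The forecaster reasoned that the two amino groups on C3 push electron density toward C1 and leave C3 as the electrophilic end of the double bond. It thought that H4, next to the amino group on C4, should be given up in a hydride-like sense toward C3. From this the forecaster expected H4-C4 to be markedly stretched at the transition state, and it expected C3-H4 to be approaching its final length. For the barrier, the forecaster argued that both partners should be poorly activated for a transfer of two hydrogens between saturated and unsaturated carbon. It expected the height typical of such thermal transfers, and it thought that the amino polarisation would take something off that height. The forecaster judged that the exchange of an alkene with two amino groups for an enamine with one should cost some energy. With so small an imbalance between the two sides, the transition state was expected to be central.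

The RGD1 data set reports no path followed from this saddle point at a DFT level; it assigned the saddle point to this reaction with a trained classifier. The saddle point and the energies are the set's: electronic energies at B3LYP-D3/TZVP in the gas phase, each side as the set optimised it, each molecule on its own. Ours, at B3LYP-D3(BJ)/def2-SVP on the set's geometries, are the bond orders (Wiberg, IAO basis) and the IAO charges.

The hydrogen between C4 and C3 comes up for inspection at the saddle point. The optimised structure has C3-H4 measuring 1.47 Å at the transition state. On this forming bond, the forecast of 1.45 Å for C3-H4 came out 0.02 Å too short, which counts as a hit. The partner bond of the same hydrogen appears with H4-C4 measuring 1.28 Å. The forecast of 1.35 Å for H4-C4 came out 0.07 Å too long, which counts as a hit. The second hydrogen sits between C8 and C1, and the geometry shows C1-H8 measuring 1.31 Å and H8-C8 measuring 1.48 Å.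

Bond orders put the same four contacts on a common scale. Around H4 the analysis finds a C3-H4 bond order of 0.35 and an H4-C4 bond order of 0.58. Around H8 it finds a C1-H8 bond order of 0.57 and an H8-C8 bond order of 0.37. The two carbon-carbon bonds of the ring carry a C8-C4 bond order of 1.22 and a C3-C1 bond order of 1.24. Expressed as shares of the change between the reactant and product pictures, C3-H4 has made 38% of its change in bond order, and H4-C4 has made 39% of its change in bond order. For the other hydrogen, C1-H8 has made 59% of its change in bond order, and H8-C8 has made 60% of its change in bond order. Between the two transfers, at the transition state, C1-H8 is further along than C3-H4, and at the transition state, H8-C8 is further along than H4-C4. Over the whole ring, the four forming and breaking bonds have made 49% of their change in bond order on average at the transition state. As to where the saddle point stands between the two sides, the blind forecast that the transition state would be central holds: the transition state is central.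

The energies remain. The two sides are separated by a reaction energy that comes to 3.0 kcal/mol. The back reaction faces a reverse barrier of 53.7 kcal/mol above the separate products. In the forward direction the calculation gives a 56.7 kcal/mol barrier above the separate reactants. Against that height, the blind forecast of 46.0 kcal/mol for the barrier came out 10.7 kcal/mol too low.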